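What barrier does this step have in two kinds of calculation, and what do I allow for on a next step of its class?

Let us begin with the groups around the reacting atoms, in the step as drawn: `c1cc([C:2]#[N+:1][N-:8][CH:7]=[CH2:3])ccn1>>c1cc([C:2]2=[N:1][N:8]=[CH:7][CH2:3]2)ccn1`. As drawn, from left to right, this step is a 1,5-electrocyclisation of an N-vinyl nitrile imine.

Look at the reactant from one end of its open chain. C2 carries a pyridine ring, attached through the ring carbon opposite the ring nitrogen, and it has no hydrogen of its own. C2 is triple-bonded to N1, which bears the formal plus charge. N1 is joined by a single bond to N8, which bears the formal minus charge. Neither of these two nitrogens has a hydrogen. N8 carries the vinyl group: C7, with one hydrogen, is double-bonded to C3, the methylene end with two hydrogens. So the chain runs from C2 through N1, N8 and C7 to C3, with the pyridine ring on one terminus and bare hydrogens on the other.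

Now compare the two sides of the drawing. The two termini of the chain join, so C2-C3 forms, and it is the one new bond between heavy atoms. Nothing breaks as drawn. C7-C3 drops to a single bond, N8-C7 rises to a double bond, and C2-N1 drops to a double bond. No bond of the pyridine ring is among those that change.

The product is a neutral five-membered ring with the pyridine ring as its one substituent. C3 now bears C2 and C7 and has kept both its hydrogens.

Electronic energies in the gas phase, barriers from the reactant at its lowest located minimum; both levels on geometries from B3LYP-D3(BJ)/def2-SVP. At B3LYP-D3(BJ)/def2-SVP this step's barrier is 18.5 kcal/mol, at B3LYP-D3(BJ)/def2-TZVP 17.3 kcal/mol: a move by -1.2 kcal/mol. Over 52 steps of the class, computed alike, that change has a median of -1.1 kcal/mol; its middle eight tenths run from -1.4 kcal/mol to -0.9 kcal/mol: this step lies inside that span. Add the class's median to a barrier at B3LYP-D3(BJ)/def2-SVP: in eight of ten or more of these steps the sum lay within 0.3 kcal/mol of the barrier at B3LYP-D3(BJ)/def2-TZVP; on a next step of the class allow for as much. On this step itself 18.5 kcal/mol with the median added gives 17.4 kcal/mol, 0.1 kcal/mol from the 17.3 kcal/mol at B3LYP-D3(BJ)/def2-TZVP: within that allowance; without the median added the miss is 1.2 kcal/mol; this step is one of the 52 steps counted.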